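In `COc1ccc([C:5]#[N+:2][CH2-:8])cc1.C[C:7]#[CH:6]>>COc1ccc([C:5]2=[N:2][CH2:8][C:7](C)=[CH:6]2)cc1`, which bonds have to change, and how high is the barrier to changing them?

Begin with what has to be made: C5-C6 forms and C8-C7 forms, two new bonds. Nothing breaks as drawn, and C6-C7 drops to a double bond. Now read the left-hand side with those labels in mind. One partner is a chain of three heavy atoms, C5, N2 and C8. C5 carries the para-methoxyphenyl group and is triple-bonded to N2, N2 bears a formal positive charge, and C8 is a methylene end with a formal negative charge. The other partner is propyne, in which C7 carries the methyl group and C6 carries the hydrogen.

Next, connect the ends. The chain offers its two terminal atoms, C5 and C8, and the alkyne offers C6 and C7, so joining them in pairs closes a five-membered ring of C5, N2, C8, C7 and C6. The drawing fixes the pairing: the aryl-bearing C5 meets the hydrogen-bearing C6, and the methylene C8 meets the methyl-bearing C7. The methyl group therefore ends up on the ring carbon next to C8. C6 and C7 each take on one new bond while the link between them goes from triple to double. The carbon-nitrogen triple bond of the chain appears as a double bond in the ring, and the product as drawn bears no formal charges. No hydrogen changes its atom: C8 keeps two and C6 keeps one. The aryl group and the methyl group ride along unchanged.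

All of that passes through one saddle point. How high is the barrier there?

Each number in a solvent rests on single points at the gas-phase geometries, in electronic energy at B3LYP-D3(BJ)/def2-SVP, and is set against the gas phase; the barrier is counted from the complex of the two partners; up to 0.5 kcal/mol counts as about the same. For this step, the calculation gives a barrier of 12.0 kcal/mol in the gas phase. For acetonitrile, the conductor-like model raises the barrier by 0.6 kcal/mol; SMD raises it by 0.1 kcal/mol: the second counts as about the same as in the gas phase. For toluene, the conductor-like model raises the barrier by 0.3 kcal/mol; SMD raises it by 0.4 kcal/mol: both count as about the same as in the gas phase. Between the two solvents in the conductor-like model the barrier differs by 0.3 kcal/mol, which counts as about the same. The charges are IAO charges. The labelled atoms are C5, the carbon bearing the aryl group, N2, the nitrogen, C8, the methylene carbon, C7, the alkyne carbon bearing the methyl group, and C6, the alkyne carbon bearing the hydrogen; at them C5-C6 and C8-C7 form and C6-C7 drops to a double bond. At the transition state the labelled atoms bear about as much charge, signs aside, as at the reactant end of the path. In every 100 steps computed alike whose labelled atoms bear about as much charge, signs aside, at the transition state, acetonitrile in the conductor-like model lowers the barrier in 51, raises it in 16 and leaves it about the same in 33: this step belongs to the 16 with the higher barrier; in SMD acetonitrile leaves this step's barrier about the same.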